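As drawn, the reactant `C[C@@]12[C@@H]3[NH:7][C@@H:6]3[C@@H:4]1[CH2:5]2` is a chain of three fused small rings. A quaternary carbon bearing a methyl group is shared by a cyclopropane, which also holds C4 and the methylene carbon C5, and by a four-membered ring, which runs on through C4 and C6. C6 belongs in turn to an aziridine, whose nitrogen N7 carries H7. H5 is one of the hydrogens on C5. The products are `CC1([C@H]2[CH:6]=[N:7]2)[CH:5]=[CH:4]1` and `[H][H]`. Reading from one side to the other, C4-C6 breaks, C5-H5 breaks and N7-H7 breaks, while H5-H7 forms. In the drawn product C5-C4 rises to a double bond inside the three-membered carbon ring, and C6-N7 rises to a double bond inside the nitrogen ring. The reacting atoms H5, C5, C4, C6, N7 and H7 close a ring of six atoms at the transition state.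

A forecast made from the structures alone can be set beside this. The forecaster pictured the six atoms acting as one cyclic array, so that the path should run in one stage with no intermediate. The forecaster reasoned that opening the four-membered ring would relieve the fused framework, and that C4-C6 should therefore change before H5-H7. It reasoned that the two hydrogens would join only once the carbon skeleton had begun to rehybridise. The forecaster judged that the small-ring products would leave little overall gain, so the transition state was expected to be central. On the barrier, the forecaster argued that loosening two bonds to hydrogen at once should be costly. It thought that the ring opening and the lone pair on nitrogen would reduce that cost, and its guess for the height was set accordingly.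

Two conventions are needed for what comes next: barriers are counted from the minimum at the reactant end of the path; unless something else is named they are given in electronic energy, in the gas phase, at B3LYP-D3(BJ)/def2-SVP; and the bond orders are of Wiberg's kind, in the IAO basis and the charges are IAO charges.

The place to begin is the reactant end of the stretch, with attention to the distance across the four-membered ring and to the gap between the two hydrogens: at 2% of the stretch of the path in which the bonds change the electronic energy at B3LYP-D3(BJ)/def2-SVP in the gas phase is 28.7 kcal/mol above the minimum at the reactant end of the path, with H5-H7 at 1.68 Å (bond order 0.01), C5-H5 at 1.10 Å (0.92), C4-C6 at 2.08 Å (0.79), N7-H7 at 1.03 Å (0.89). What deserves attention next is the same four contacts on the product side of the path, where the question is what remains of the bonds holding the hydrogens to the skeleton. There, at 73% of that stretch the energy is 75.8 kcal/mol, with H5-H7 at 0.80 Å (bond order 0.76), C5-H5 at 1.78 Å (0.13), C4-C6 at 2.46 Å (0.12), N7-H7 at 1.63 Å (0.16).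

Where between these points is the top of the path? According to the calculation, the transition state lies at 59% of the stretch of the path in which the bonds change. For the height of the climb the calculation gives a barrier of 80.1 kcal/mol in electronic energy above the minimum at the reactant end of the path at B3LYP-D3(BJ)/def2-SVP in the gas phase. A single-point evaluation on the same geometries gives a barrier of 88.7 kcal/mol in electronic energy above the minimum at the reactant end of the path at ωB97M-V/def2-TZVP//B3LYP-D3(BJ)/def2-SVP in the gas phase. On the height, the blind forecast of 44.0 kcal/mol for the barrier in electronic energy above the minimum at the reactant end of the path at B3LYP-D3(BJ)/def2-SVP in the gas phase came out 36.1 kcal/mol too low.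

As to the character of the saddle point, the blind forecast that the transition state would be central does not hold: judged by how far the bond changes have come, the transition state is late. On the number of stages, the forecast that the path would run in one stage holds: the path has a single stage.

There remains the question of sequence among the changing bonds. For the two bonds that release the hydrogens, along the path C5-H5 and N7-H7 change together. For the ring bond and the new bond between the hydrogens, the blind forecast that C4-C6 would change before H5-H7 along the path has the numbers leaning in its favour: the bond orders put C4-C6 ahead, though it does not lead by enough on every measure for a firm call.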